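`C[C:5]1=[C:6](C(F)(F)F)[CH2:1][C:9](=O)[O:2][CH2:3]1`

The bonds that have to be broken here are C1-C9 and C3-O2, in this reaction: `C[C:5]1=[C:6](C(F)(F)F)[CH2:1][C:9](=O)[O:2][CH2:3]1>>C[C:5]([C:6](C(F)(F)F)=[CH2:1])=[CH2:3].O=[C:9]=[O:2]`. The step drawn here, read from left to right, is a retro-hetero-Diels-Alder loss of carbon dioxide from a 3,6-dihydro-2-pyranone to a diene.

What is the reactant, atom by atom? The reactant `C[C:5]1=[C:6](C(F)(F)F)[CH2:1][C:9](=O)[O:2][CH2:3]1` is a single ring of six atoms, which runs C5, C6, C1, C9, O2, C3 and back to C5. The one carbon-carbon double bond of the ring joins C5 and C6. C9 carries a carbonyl oxygen outside the ring and is joined to O2, so the ester group lies within the ring.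

What sits at the reacting atoms? C5 bears a methyl group and C6 the trifluoromethyl group, so neither carbon of the double bond bears a hydrogen. C1 and C3 are methylene carbons with two hydrogens each: C1 stands between C6 and C9, and C3 between O2 and C5.

Which bonds are lost? C1-C9 breaks, and C3-O2 breaks. The ring is cut at two places, on the two sides of the link between O2 and C9, and that link stays whole, with C9 still holding its carbonyl oxygen. No hydrogen changes its atom.

What is new in the products? In the open chain `[CH2:3]=[C:5](C)[C:6](=[CH2:1])C(F)(F)F`, C1-C6 rises to a double bond, C5-C3 rises to a double bond and C6-C5 drops to a single bond. C1 and C3 are now the methylene ends of the diene, with the methyl group on C5 and the trifluoromethyl group on C6. In `O=[C:9]=[O:2]`, O2-C9 rises to a double bond, and C9 bears its two oxygens alone.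

On geometries from B3LYP-D3(BJ)/def2-SVP throughout: electronic energies in the gas phase, with barriers from the reactant at its lowest located minimum. This step's barrier reads 51.6 kcal/mol at M06-2X/def2-TZVP and 50.1 kcal/mol at ωB97M-V/def2-TZVP, a move by -1.5 kcal/mol. For that change the class's median is -1.4 kcal/mol over 476 steps computed alike; eight of ten lie between -1.8 kcal/mol and -0.9 kcal/mol; this step lies inside that span. The barrier at M06-2X/def2-TZVP with the class's median added came within 0.5 kcal/mol of the barrier at ωB97M-V/def2-TZVP in eight of ten or more of these steps: allow for as much on a next step of the class. For this step the sum is 50.2 kcal/mol and the barrier at ωB97M-V/def2-TZVP 50.1 kcal/mol: 0.1 kcal/mol apart, within the allowance.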